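`C[Si](C)(C)O/[C:8](=[CH:2]/[O:6][C:1](C)=O)[C:9](C)=[O:7]>>C[Si](C)(C)O/[C:8]([CH:2]=[O:6])=[C:9](\C)[O:7][C:1](C)=O`

`COC(OC)/[C:8](=[CH:2]/[O:6][C:1](C)=O)[C:9](C)=[O:7]>>COC(OC)/[C:8]([CH:2]=[O:6])=[C:9](\C)[O:7][C:1](C)=O`

Taken from left to right as drawn, the one reaction is a 1,5-shift of an acyl group between the two oxygens of an enol ester of a 1,3-dicarbonyl compound and so is the other.

In both the trimethylsiloxy member and the dimethoxymethyl member, the same six atoms carry the change: C1, the carbonyl carbon of the acyl group, and the chain of O6, C2, C8, C9 and O7. The left-hand side of each reaction is an enol ester: O6 holds the acyl group and stands on C2, a carbon with one hydrogen that is double-bonded to C8, while C9 is a ketone carbon with a methyl group. The right-hand side is again an enol ester, now with the acyl group on O7 and an aldehyde at C2. The O7-C1 bond is new on the right-hand side, and the O6-C1 bond is gone. C2-O6 rises to a double bond, C9-C8 rises to a double bond, C8-C2 drops to a single bond and O7-C9 drops to a single bond. The one group that is changed is the group on C8: in the trimethylsiloxy member a trimethylsiloxy group, bonded through its oxygen, and in the dimethoxymethyl member a dimethoxymethyl group, bonded through its central carbon. On each side of both reactions, this group sits directly on an atom whose bonds change.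

What is compared throughout is the reaction energy at B3LYP-D3(BJ)/def2-SVP in the gas phase; the structures of reactants and products were optimised once, at B3LYP-D3(BJ)/def2-SVP, and their harmonic frequencies come from that level too; two reaction energies within 1.0 kcal/mol of each other are too close to call; otherwise the more negative one is named as the lower; either member's reaction energy is a difference between the reactant and the product, each at its lowest located minimum: right-hand side less left-hand side; each free energy is that of ideal gases at 1 atm and 298.15 K. The reaction energies in electronic energy are 1.1 kcal/mol (the trimethylsiloxy member) and 2.3 kcal/mol (the dimethoxymethyl member), so that the trimethylsiloxy member lies 1.2 kcal/mol lower. The trimethylsiloxy member has a reaction energy of 0.6 kcal/mol in free energy, the dimethoxymethyl member one of 3.4 kcal/mol; the trimethylsiloxy member's reaction energy is the lower of the two, by 2.8 kcal/mol. The difference, the dimethoxymethyl member's reaction energy less the trimethylsiloxy member's, is what a formal exchange would cost or give: the dimethoxymethyl member's reaction forwards together with the trimethylsiloxy member's backwards. The step from electronic energy to free energy changes the reaction energy of the trimethylsiloxy member by -0.5 kcal/mol and that of the dimethoxymethyl member by +1.1 kcal/mol; that takes the difference from +1.2 kcal/mol to +2.8 kcal/mol: a change of 1.6 kcal/mol. The count for this class covers 294 pairs built from 224 reactions: a pair's difference changes by a median of 0.4 kcal/mol, against 0.4 kcal/mol for a reaction energy alone, both as sizes; in eight pairs out of ten the change is 0.8 kcal/mol or less; for the 76 pairs that can be ranked in electronic energy, the ranking in free energy is the same in 54, reversed in none and too close to call in 22; that count includes this pair. If the pair is a new one of this class, take the difference as it stands in electronic energy and use that value in free energy: eight pairs out of ten stay within 0.8 kcal/mol; the ranking is kept in 54 of 76 ranked pairs; for a single reaction energy the median shift, 0.4 kcal/mol, is not above the 0.4 kcal/mol by which a difference changes; the accuracy of the harmonic treatment is not what these counts test. This pair: a change of 1.6 kcal/mol in the difference, outside the 0.8 kcal/mol that covers eight pairs in ten; in electronic energy as in free energy, the lower reaction energy belongs to the trimethylsiloxy member.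

How often such an estimate holds was counted on some computed cases of the class; for further cases it may hold less often.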